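How high is the barrier in this molecule? Before any energy, let us read the drawing.

`O=[N+](c1c2c(cc(C(F)(F)F)c1)c([n:8][c:7](s2)[N:3]1[CH2:4][CH2:1][N:5]([CH2:6][CH2:2]1)S(=O)(=O)C1CC1)=O)[O-]`

Both geometries and energies were obtained with OrbMol v2 (a neural network potential).

Start with the labels, for they mark the atoms that take part. The moving part runs C2-C6-N5-C1-C4-N3 and returns to C2 through the bond between N3 and C2.

What happens here is a piperazine ring passing out of its chair.

Its carbons C1, C2, C4 and C6 are methylene groups, and each bears hydrogens besides its ring bonds. The bonds C2-C6 and C1-C4 join these carbons in pairs, and N3 and N5 stand across the ring from each other. N5 carries a sulfonyl group, and a cyclopropyl ring sits on that group's sulfur. N3 is bonded to C7, a ring carbon of the fused system, and C7 also holds N8 and a ring sulfur. A carbonyl carbon stands beside N8. The benzene ring of the fused system carries a trifluoromethyl group and a nitro group, and the nitro group lies on the carbon next to the one that holds the ring sulfur.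

The drawing leaves questions open. Which shape does the ring reach? What do the angles at N3 do on the way? How much pucker does the ring hold? How far does the arrangement about C7-N3 leave flat? What does the trip cost in energy?

A chair stands at the start and a twist-boat at the end. The sum of the three bond angles at N3 goes from about 355° in the chair to 347° in the transition structure and to about 360° in the twist-boat. In the chair the total pucker of the ring is 0.58 Å, at the transition state 0.55 Å, in the twist-boat 0.74 Å. The departure from flat about C7-N3 measures about 35° in the transition structure.

The potential was trained to match ωB97M-V in def2-TZVPD.

Now we can turn to your question.

Barriers start from the starting minimum, in gas-phase electronic energy.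

The path from the chair passes over a saddle point 6.5 kcal/mol above the start.

The path began from one initial conformer.

The end lies 2.0 kcal/mol above the start. The twist-boat faces a barrier of 4.5 kcal/mol for the way back.

Other ways out of this chair, and the other chair, were not computed.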